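`C1CC1N=[C:7]=[N:8]C1CC1.C[C:6](=[O:2])[OH:1]`

Student: What happens to the addition of the acid when the cyclopropyl group on N8 is replaced by an ethyl group?

Tutor: Start with what stays the same. In both reactions the partner is the acid `C[C:6](=[O:2])[OH:1]`, and the same three bonds are at stake: N8-H1 forms, C7-O2 forms and O1-H1 breaks. H1 passes from O1 of the acid to N8, and the other acid oxygen, O2, bonds to the central carbon C7. Here is the cyclopropyl member as drawn, with its labels: `C1CC1N=[C:7]=[N:8]C1CC1.C[C:6](=[O:2])[OH:1]>>C[C:6]([O:2]/[C:7](=N\C1CC1)[NH:8]C1CC1)=[O:1]`. The ethyl member starts from `CCN=C=NCC` and ends at `CC/N=C(/NCC)OC(C)=O`.

Now the one change. The group on N8 is cyclopropyl in one member and ethyl in the other, and the second nitrogen carries the same group as N8 in each. N8 gains a bond in this step, and it is also bonded to C7, which gains a bond as well. The change therefore sits directly on a reacting atom. Three questions are open. What does it do to the barrier? How far has each bond come at the transition state? Where does the step end?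

Take the barrier. The level is ωB97M-V/def2-TZVP//B3LYP-D3(BJ)/def2-SVP in the gas phase and the energies are given in electronic energy, unless something else is named; a barrier is counted from the separated molecules. Going between the two groups, from the cyclopropyl member to the ethyl member the barrier in electronic energy above the separated molecules at ωB97M-V/def2-TZVP//B3LYP-D3(BJ)/def2-SVP in the gas phase goes down by 1.2 kcal/mol, from 7.5 kcal/mol to 6.3 kcal/mol.

Next, look at each transition state in turn. By bond order is meant the Wiberg bond order in the IAO basis, by charge the IAO charge, at B3LYP-D3(BJ)/def2-SVP. The bond to ask about is N8-H1, on the atom that carries the group. Set against C7-O2, at the transition state of the cyclopropyl member, C7-O2 is less advanced than N8-H1, and at the transition state of the ethyl member, C7-O2 is less advanced than N8-H1. The proton's old bond, O1-H1, is the next one. In the calculation, O1-H1 and N8-H1 are about equally far along at the transition state of the cyclopropyl member, and at the transition state of the ethyl member, O1-H1 and N8-H1 are about equally far along. Then compare O1-H1 with the bond to the central carbon: O1-H1 is further along than C7-O2 at the transition state of the cyclopropyl member, and at the transition state of the ethyl member, O1-H1 is further along than C7-O2.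

Where on the path do these structures stand? The transition state is central in both members. Now set the two members side by side: the two members are about the same in the mean share of their change in bond order that the three forming and breaking bonds have made, the charge on N8, the charge on C7, the charge on O2, the charge on O1, the charge on H1 and the synchronicity, all at the transition state.

That leaves the end of the step. In both products, C6-O1 has risen to a double bond, while O2-C6 and N8-C7 have dropped to single bonds. The computed energies of the two sides give this comparison: the reaction energy in electronic energy between the separate, relaxed molecules of the two sides at ωB97M-V/def2-TZVP//B3LYP-D3(BJ)/def2-SVP in the gas phase for the cyclopropyl member, -18.8 kcal/mol, and that for the ethyl member, -18.1 kcal/mol, are about the same.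

Finally, for the barriers with the method of the geometries, the barrier in electronic energy above the separated molecules at B3LYP-D3(BJ)/def2-SVP in the gas phase for the ethyl member, -0.2 kcal/mol, is lower than that for the cyclopropyl member, 1.1 kcal/mol.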